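Study notes, this step: `COC(=O)[C:5](S(C)(=O)=O)=[N+:3]=[N-:1].CO[C:4]#[CH:6]>>COC(=O)[C@:5]1(S(C)(=O)=O)[N:3]=[N:1][C:4](OC)=[CH:6]1`. As drawn, from left to right, this step is a 1,3-dipolar cycloaddition of a diazo compound to an alkyne.

Bonds to make: C5-C6 and N1-C4, both new on the product side. Bonds to break outright: none, since every atom stays in the one product. C5-N3 drops to a single bond, and C6-C4, triple in the alkyne, drops to a double bond.

Left side, first molecule: `COC(=O)[C:5](=[N+:3]=[N-:1])S(C)(=O)=O`, the diazo compound. Its carbon, C5, has no hydrogen and carries a methyl ester group and a methylsulfonyl group. C5 is double-bonded to N3, which is double-bonded to the end nitrogen, N1. N3 has the formal plus charge and N1 the formal minus charge.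

Left side, second molecule: `[CH:6]#[C:4]OC`, the alkyne. C4 carries a methoxy group through its oxygen, and C6 is the open end with one hydrogen.

Right side: `COC(=O)[C@@:5]1(S(C)(=O)=O)[CH:6]=[C:4](OC)[N:1]=[N:3]1`, one neutral molecule with no formal charges and a ring of five atoms, running C5, N3, N1, C4, C6. The drawn pairing puts the diazo carbon on the hydrogen-bearing alkyne carbon and the end nitrogen on the methoxy-bearing one. C5 ends up with four single bonds: to N3, to C6, to the ester carbon and to sulfur.

The energies are electronic, in the gas phase; by reaction energy is meant the difference between the separate, relaxed molecules of the two sides; only the level of the energy changes: the geometries are those of B3LYP-D3(BJ)/def2-SVP. At M06-2X/def2-TZVP this step's reaction energy is -53.6 kcal/mol; at ωB97M-V/def2-TZVP it is -59.1 kcal/mol; the shift is -5.5 kcal/mol. For this class (479 counted steps), the same change of level shifts the reaction energy by -5.3 kcal/mol in the median, by -6.2 kcal/mol to -4.4 kcal/mol in eight of ten; this step is among those counted and lies inside that span. On a further step of the class, the reaction energy at ωB97M-V/def2-TZVP is estimated as the one at M06-2X/def2-TZVP less 5.3 kcal/mol, allowing 0.9 kcal/mol, that span's farthest reach from its median; the margin tells how well the one level can stand in for the other in this class, not how accurate either is. Applied to this step, the rule turns -53.6 kcal/mol into -58.9 kcal/mol (less 5.3 kcal/mol); the value computed at ωB97M-V/def2-TZVP is -59.1 kcal/mol, 0.2 kcal/mol away, inside the margin.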